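On the reactant side of our whiteboard stand two molecules, an imidate and an enamine, drawn in `[H]/N=[C:4](/C)[O:9]C.C=[CH:5]N>>C[OH:9].[H]/N=[C:4](/C)[C:5](=C)N`. The imidate carries a methyl group, a methoxy group and an imine nitrogen on one carbon; the enamine has an amino group on one end of its double bond. Two bonds form, C4-C5 and O9-H5, and two bonds break, C5-H5 and C4-O9, and methanol leaves. For these two partners, where the path begins and where it ends, the molecules lie side by side in one complex.

Atom by atom, the IAO charge, at B3LYP-D3(BJ)/def2-SVP, in e at the reactant end of the path, then at the transition state, then at the product end: C5 -0.01, -0.08, 0.09; H5 0.14, 0.26, 0.34; O9 -0.35, -0.54, -0.53; C4 0.36, 0.33, 0.19.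

O9 is the oxygen of the methoxy group, sitting between its methyl carbon and the imidate carbon, and on the way to the transition state O9 has become more negative by 0.19 e: the largest such shift among the named atoms. H5 is the hydrogen on the enamine carbon that also bears the amino group, and on the way to the transition state H5 has become more positive by 0.12 e: the largest such shift among the named atoms.

Bond by bond, the Wiberg order (IAO basis, at B3LYP-D3(BJ)/def2-SVP) at the reactant end of the path, the transition state, the product end: C4-C5 0.00, 0.28, 0.98; O9-H5 0.00, 0.36, 0.83; C5-H5 0.94, 0.45, 0.00; C4-O9 1.04, 0.33, 0.01.

The four reacting atoms close a ring of four at the transition state. C4-O9 ties the methoxy group to the imidate carbon, C4-C5 is the new link between the two carbon skeletons, and of the bonds that form or break, C4-O9, which breaks, has come furthest at the transition state, 69% of its change in bond order, and C4-C5, which forms, least, 29%. A synchronicity of 1 would mean that the bonds that form or break (C4-C5, O9-H5, C5-H5 and C4-O9) have all gone through the same share of their change in bond order at the transition state; it is 0.83. Added up over the changing bonds that end at one atom, the Wiberg orders at the reactant end of the path, at the transition state and at the product end come to: O9 (O9-H5 and C4-O9): 1.04, 0.69, 0.84, lowest at the transition state; H5 (O9-H5 and C5-H5): 0.94, 0.81, 0.83, at the transition state neither lowest nor highest by as much as 0.10.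

For the exchange of the methoxy group against the enamine carbon, we get from the calculation a barrier of 82.1 kcal/mol in electronic energy above the separated molecules at ωB97M-V/def2-TZVP//B3LYP-D3(BJ)/def2-SVP in the gas phase.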